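`[OH+]=C([C:2](Cl)=[CH2:9])/[CH:1]=[CH:5]/F`

The cation carries its formal positive charge on an oxygen that also bears a hydrogen, and the carbon holding that oxygen links two carbon-carbon double bonds. One of them runs from C1 to C5, and C5 bears fluorine and a hydrogen. The other runs from C2 to the methylene carbon C9, and C2 bears chlorine. The two outer carbons, C5 and C9, are the atoms that meet: `[OH+]=C([C:2](Cl)=[CH2:9])/[CH:1]=[CH:5]/F>>OC1=[CH:1][C@H:5](F)[CH2:9][C+:2]1Cl`.

As drawn, from left to right, this step is a Nazarov cyclisation.

As drawn, C9-C5 forms. C1-C5 drops to a single bond, and C9-C2 drops to a single bond. A new double bond appears between C1 and the carbon bearing the oxygen, which is now a hydroxyl group, and the formal positive charge stands on C2, the carbon with the chlorine. The product holds a five-membered carbon ring.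

How high is the barrier of this step? And which of the numbers that can be quoted for one saddle point is meant: in which kind of energy, and counted from where?

The level is ωB97M-V/def2-TZVP//B3LYP-D3(BJ)/def2-SVP in the gas phase and the energies are given in electronic energy, unless something else is named; a barrier is counted from the reactant at its lowest located minimum. On that footing the calculation places the saddle point at a 20.1 kcal/mol barrier in electronic energy above the reactant at its lowest located minimum at ωB97M-V/def2-TZVP//B3LYP-D3(BJ)/def2-SVP in the gas phase. With zero-point energy included, the figure is a 19.6 kcal/mol barrier in electronic energy with zero-point energy above the reactant at its lowest located minimum at ωB97M-V/def2-TZVP//B3LYP-D3(BJ)/def2-SVP in the gas phase. Enthalpy comes to a 19.0 kcal/mol barrier in enthalpy above the reactant at its lowest located minimum at ωB97M-V/def2-TZVP//B3LYP-D3(BJ)/def2-SVP in the gas phase. The harmonic free energy stands as a 20.7 kcal/mol barrier in free energy (harmonic, 1 atm) above the reactant at its lowest located minimum at ωB97M-V/def2-TZVP//B3LYP-D3(BJ)/def2-SVP in the gas phase.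

The treatment of low modes after Grimme places the entropy of each vibration between that of a harmonic oscillator and that of a free rotor, the softer the vibration the closer to the rotor, while zero-point energy and enthalpy stay harmonic. Under that treatment the computed figure is a 20.4 kcal/mol barrier in free energy (low modes after Grimme, 1 atm) above the reactant at its lowest located minimum at ωB97M-V/def2-TZVP//B3LYP-D3(BJ)/def2-SVP in the gas phase.

The standard state remains to be changed. The harmonic treatment then has a 20.7 kcal/mol barrier in free energy (harmonic, 1 M) above the reactant at its lowest located minimum at ωB97M-V/def2-TZVP//B3LYP-D3(BJ)/def2-SVP in the gas phase. The treatment after Grimme then has a 20.4 kcal/mol barrier in free energy (low modes after Grimme, 1 M) above the reactant at its lowest located minimum at ωB97M-V/def2-TZVP//B3LYP-D3(BJ)/def2-SVP in the gas phase.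

From where else can the count begin? The path itself offers a starting point of its own, and from there the saddle point stands at a 13.7 kcal/mol barrier in electronic energy above the minimum at the reactant end of the path at ωB97M-V/def2-TZVP//B3LYP-D3(BJ)/def2-SVP in the gas phase.

Where does the step lead? The path ends with a reaction energy of -7.4 kcal/mol in electronic energy between the minima at the two ends of the path at ωB97M-V/def2-TZVP//B3LYP-D3(BJ)/def2-SVP in the gas phase. It also carries a reaction energy of -5.0 kcal/mol in electronic energy between the minima at the two ends of the path at B3LYP-D3(BJ)/def2-SVP in the gas phase.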